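`CO[C:8]([CH:9]=[CH2:3])=[CH2:1].C/[CH:2]=[CH:7]/C#N`

Only the group on C7 separates the two reactions: a cyano group in `C/[CH:2]=[CH:7]/C#N`, a nitro group in `C/[CH:2]=[CH:7]/[N+](=O)[O-]`. That group sits directly on a reacting atom, the alkene carbon that gains a bond to C3. The other alkene carbon, C2, carries a methyl group in both members and gains a bond to C1 of the diene `[CH2:3]=[CH:9][C:8](=[CH2:1])OC`, whose methoxy group stands on C8. Across the step C3-C7 and C1-C2 form, C9-C8 rises to a double bond, and C3-C9, C8-C1 and C7-C2 drop to single bonds, as drawn for the cyano member in `CO[C:8]([CH:9]=[CH2:3])=[CH2:1].C/[CH:2]=[CH:7]/C#N>>CO[C:8]1=[CH:9][CH2:3][C@@H:7](C#N)[C@H:2](C)[CH2:1]1`. A six-membered ring closes. How high is the barrier with each group on C7, and how does each transition state divide the work between the two new bonds? Does the group alter how far C3-C7, the bond at its own carbon, has come?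

What follows is electronic energy at ωB97M-V/def2-TZVP on geometries from B3LYP-D3(BJ)/def2-SVP in the gas phase wherever nothing else is named, with each barrier counted from the separated molecules. Going from the nitro member to the cyano member raises the barrier in electronic energy above the separated molecules at ωB97M-V/def2-TZVP//B3LYP-D3(BJ)/def2-SVP in the gas phase by 6.3 kcal/mol, from 15.9 kcal/mol to 22.2 kcal/mol.

In each member the reacting atoms form a ring of six atoms at the transition state, with an endo shape. By bond order is meant the Wiberg bond order in the IAO basis, at B3LYP-D3(BJ)/def2-SVP. The changed carbon belongs to C3-C7, and the question of progress opens with that bond. The share of its change in bond order that C3-C7 has made at the transition state of the nitro member, 16%, is smaller than that at the transition state of the cyano member, 25%. C2, next to C7, belongs to the other new bond; what of C1-C2 and of the mean over both? The two members are about the same in the mean share of their change in bond order that the two forming bonds have made and the share of its change in bond order that C1-C2 has made, all at the transition state. Within each transition state, which new bond has come further? C1-C2 is further along than C3-C7 at the transition state of the cyano member, and C1-C2 is further along than C3-C7 at the transition state of the nitro member. How evenly do the two bonds change? The synchronicity at the transition state of the nitro member, 0.50, is smaller than that at the transition state of the cyano member, 0.69. And where on the path do the two saddle points stand? The transition state is early in both members.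

The step ends in the ring of `CO[C:8]1=[CH:9][CH2:3][C@@H:7](C#N)[C@H:2](C)[CH2:1]1` for the cyano member and of `CO[C:8]1=[CH:9][CH2:3][C@H:7]([N+](=O)[O-])[C@@H:2](C)[CH2:1]1` for the nitro member, with the double bond between C8 and C9. For the whole step, the reaction energy in electronic energy between the separate, relaxed molecules of the two sides at ωB97M-V/def2-TZVP//B3LYP-D3(BJ)/def2-SVP in the gas phase for the nitro member, -49.6 kcal/mol, is lower than that for the cyano member, -46.4 kcal/mol. Back at the barrier, the barrier in electronic energy above the separated molecules at B3LYP-D3(BJ)/def2-SVP in the gas phase for the cyano member, 14.9 kcal/mol, is higher than that for the nitro member, 7.8 kcal/mol.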